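`FC(F)(F)c1ccc([N:7]=[N+:2]=[N-:8])cc1.COC(=O)[CH:6]=[CH2:3]`

Notes to self on what "the barrier" means for this cycloaddition. The reacting atoms N7, N2, N8, C3 and C6 form a ring of five atoms at the transition state, with the ester carbonyl group s-cis to the C6-C3 double bond. The azide is `FC(F)(F)c1ccc([N:7]=[N+:2]=[N-:8])cc1`, with N7 on the aryl ring that carries the trifluoromethyl group, N2 in the middle and N8 at the end. The alkene is `COC(=O)[CH:6]=[CH2:3]`, where C6 bears the ester group and C3 is the methylene end. Two bonds form: N7-C6 closes and N8-C3 closes. C6-C3 and N7-N2 each drop to a single bond, and the product `COC(=O)[C@@H:6]1[N:7](c2ccc(C(F)(F)F)cc2)[N:2]=[N:8][CH2:3]1` holds a five-membered ring as drawn.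

How high is the climb to this saddle point, and counted from where? One convention has to be fixed at the start: energies are given in electronic energy at ωB97M-V/def2-TZVP//B3LYP-D3(BJ)/def2-SVP in the gas phase, unless something else is named, and a barrier is counted from the separated molecules. For the approach of azide and acrylate the calculation finds a 15.7 kcal/mol barrier in electronic energy above the separated molecules at ωB97M-V/def2-TZVP//B3LYP-D3(BJ)/def2-SVP in the gas phase.

Now the zero. Azide and acrylate are two molecules, and the count has a second place to begin. What does the same saddle point cost from there? The computed answer is a 23.1 kcal/mol barrier in electronic energy above the complex of the two partners at ωB97M-V/def2-TZVP//B3LYP-D3(BJ)/def2-SVP in the gas phase. How far apart do the two zeros lie at the level of the geometry itself? Here counted from the complex of the two partners the barrier in electronic energy at B3LYP-D3(BJ)/def2-SVP in the gas phase is 9.1 kcal/mol higher than counted from the separated molecules. Keep basis-set superposition in mind: with a double-zeta basis, partners that sit close use each other's basis functions, so the complex and the saddle point both come out a few kcal/mol too low relative to the separated molecules.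

Next the level of theory, with the zero kept at the separated molecules. Which number does each level give for the same geometries? Side by side, the barrier in electronic energy above the separated molecules in the gas phase, always with the saddle point and the minima on both sides as optimised at B3LYP-D3(BJ)/def2-SVP, comes to 9.2 kcal/mol at B3LYP-D3(BJ)/def2-SVP, 9.1 kcal/mol at PBE0-D3(BJ)/def2-SVP, 18.0 kcal/mol at ωB97X-D/def2-TZVP and 15.7 kcal/mol at ωB97M-V/def2-TZVP. Then the shifts against the level of the geometry, one at a time. For the other functional in the same basis, in electronic energy in the gas phase, the change from B3LYP-D3(BJ)/def2-SVP to PBE0-D3(BJ)/def2-SVP//B3LYP-D3(BJ)/def2-SVP moves the barrier, counted from the separated molecules, by 0.1 kcal/mol, which counts as about the same. In electronic energy in the gas phase, the change from B3LYP-D3(BJ)/def2-SVP to ωB97X-D/def2-TZVP//B3LYP-D3(BJ)/def2-SVP raises the barrier, counted from the separated molecules, by 8.8 kcal/mol.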